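The forecaster's first thought, on seeing the two structures side by side, was that a three-atom unit would add across a carbon-carbon double bond and close a ring. Let us put the same structures on the board before we go on. Partner A is `[CH2:1]=[N+:8](C)[N-:6]C(C)=O`, which bears C1, N6 and N8, and partner B is `C/[CH:5]=[CH:3]/[N+](=O)[O-]`, which bears C3 and C5. The whole step is `CC(=O)[N-:6][N+:8](C)=[CH2:1].C/[CH:5]=[CH:3]/[N+](=O)[O-]>>CC(=O)[N:6]1[N:8](C)[CH2:1][C@H:3]([N+](=O)[O-])[C@H:5]1C`. In partner A the methylene carbon C1 is doubly bonded to the cationic N8, and N8 is joined to the anionic N6, which carries the acetyl group. In partner B the carbon C3 bears the nitro group and C5 bears a methyl group. Two bonds form, C1-C3 and N6-C5, and the product `CC(=O)N1[C@H](C)[C@@H]([N+](=O)[O-])CN1C` holds a five-membered ring.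

Now the reasoning from the structures alone. The forecaster argued that the two ends of partner A differ, so that the two new bonds should not develop evenly. It reasoned that the nitro group pulls hardest through C3 (a mistaken premise, since the electrophilic end of a nitroalkene is the far carbon, here C5), and that the carbon-carbon contact should be the tighter of the two at the saddle point. The nitrogen-carbon contact was expected to stay wider, because the forecaster thought the methyl group on C5 and the acetyl group on N6 would get in each other's way at that end. On the barrier, the forecaster reasoned that the acetyl group would spread the negative charge on N6 and make partner A more sluggish, and that bringing two molecules together would cost entropy. It therefore expected a free-energy barrier of middling height. The forecaster judged that the ring would be only partly made and that the alkene would keep a good deal of its double-bond character, so it expected a central transition state.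

We turn to the geometry of the exo saddle point. On the carbon-carbon side, the optimised structure has C1-C3 measuring 2.41 Å at the transition state. The forecast of 2.15 Å for C1-C3 is 0.26 Å shorter than the calculated value. For scale, the path ends with C1-C3 measuring 1.55 Å at the product end of the path. On the nitrogen side we find N6-C5 measuring 2.10 Å at the transition state. As to this second distance, the forecast of 2.35 Å for N6-C5 is 0.25 Å longer than the calculated value. This bond finishes with N6-C5 measuring 1.48 Å at the product end of the path. The guess that the carbon-carbon contact would be the tighter of the two at the saddle point does not hold.

How far along are the bonds in electronic terms? A word on definitions: bond orders are Wiberg bond orders in the IAO basis and charges are IAO charges, at B3LYP-D3(BJ)/def2-SVP. In the calculation, C1-C3 stands at 24% of its change in bond order at the transition state, and N6-C5 stands at 37% of its change in bond order. Across the pair, the two forming bonds have made 31% of their change in bond order on average. The bonds that are giving up order show a bond order of 1.51 for C1-N8 and a bond order of 1.45 for C3-C5. Where that places the saddle point along the path: the blind forecast that the transition state would be central does not hold: the transition state is early.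

What moves between the two molecules at this point? We read that partner A has given up 0.15 e of charge at the transition state. The frontier orbitals speak to the same question: the gap from the HOMO of partner A to the LUMO of partner B at B3LYP-D3(BJ)/def2-SVP, 3.6 eV, is smaller than the gap from the HOMO of partner B to the LUMO of partner A at B3LYP-D3(BJ)/def2-SVP, 6.2 eV.

Last, the height of the saddle point. Our convention for energies: what follows is free energy (harmonic, 1 atm) at M06-2X/def2-TZVP on geometries from B3LYP-D3(BJ)/def2-SVP in the gas phase wherever nothing else is named, with each barrier counted from the separated molecules. The ring closure comes with a reaction energy in free energy (harmonic, 1 atm) between the separate, relaxed molecules of the two sides at M06-2X/def2-TZVP//B3LYP-D3(BJ)/def2-SVP in the gas phase that comes to -27.5 kcal/mol. For the climb itself we have a barrier of 22.7 kcal/mol in free energy (harmonic, 1 atm) above the separated molecules at M06-2X/def2-TZVP//B3LYP-D3(BJ)/def2-SVP in the gas phase. The blind forecast of 24.0 kcal/mol for the barrier in free energy (harmonic, 1 atm) above the separated molecules at M06-2X/def2-TZVP//B3LYP-D3(BJ)/def2-SVP in the gas phase lies 1.3 kcal/mol over the calculated value and counts as a hit.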